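The forecaster could see the drawn structures and the bonds that change. It could see no number of the calculation. I take the same seat and write the step down: `O=C(c1cc2n([n:7][cH:6]cc2)c1-c1cccc(c1)C)N(CC)CCO.c1(ccc(F)cc1)[CH2:3][Br:8]>>C(CO)N(CC)C(=O)c1cc2n(c1-c1cccc(c1)C)[n+:7]([CH2:3]c1ccc(F)cc1)[cH:6]cc2.[Br-:8]`. The step is a halide displacement at carbon by a pyridine-type nitrogen.

I read the drawing. N7 is a ring nitrogen bonded to the bridgehead nitrogen. C3 carries Br8 and the fluorinated benzene ring. N7-C3 forms and C3-Br8 breaks. Two neutral reactants give a cation and a bromide anion.

Now the forecaster's reasoning, one step at a time. The forecaster reasoned that only the attraction within the pair and the polarisability of the molecules would stabilise the separating charges. It expected that cost to raise the barrier. It thought the benzylic carbon C3 would lower the barrier because the attached ring would delocalise the developing charge. The forecaster argued that the fused five-membered ring should make N7 a reasonably good donor. It expected attractive contacts to offset part of the intrinsic cost. It expected the nearby aryl ring to hinder the approach only moderately. The forecaster judged that C3-Br8 should be well stretched at the transition state. It reasoned that a benzylic centre should tolerate a more open geometry, so N7-C3 should be somewhat looser than at a methyl centre.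

I stop there and turn to the calculation. The neural network potential OrbMol v2 supplied both energies and geometries. I fix the convention next: values are gas-phase electronic energy, measured from the isolated molecules, unless said otherwise.

Height comes first. I commit to it. The step has a barrier of 30.7 kcal/mol. The blind forecast of 17.0 kcal/mol for the barrier turned out 13.7 kcal/mol too low. A single starting conformer lies behind the barrier.

Now the geometry. The three reacting atoms stand with N7-C3-Br8 at 165° in the transition structure.

I take the bond that breaks. The computed structures give a C3-Br8 separation of 1.96 Å at the reactant end. Beside it stands a C3-Br8 distance of 2.75 Å at the transition state. The guess of 2.50 Å for C3-Br8 ended up 0.25 Å too short.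

How far has each bond changed? I need the scale for that. Here charges and Wiberg bond orders were computed with GFN2-xTB. The bond that breaks shows a C3-Br8 bond order of 0.29 at the saddle. The bond that forms shows an N7-C3 bond order of 0.51. The ring bond at N7 shows a C6-N7 bond order of 1.45.

One length remains, on the bond that forms. The cation has N7-C3 at 1.49 Å at the product end of the path. Set beside it is an N7-C3 distance of 1.85 Å in the transition state. The forecast of 2.08 Å for N7-C3 came out 0.23 Å too long. The potential aims to copy ωB97M-V in def2-TZVPD.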